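`N#C[C:2]([CH:6]=[CH2:4])=[CH2:7].CO/[CH:8]=[CH:1]/C#N`

Swap the group on C2 of a diene, and which other quantity changes along with the barrier? That is the question for today, and you can start on it with nothing but the structures in front of you.

Take the cyano member as your model: `N#C[C:2]([CH:6]=[CH2:4])=[CH2:7].CO/[CH:8]=[CH:1]/C#N>>CO[C@@H:8]1[CH2:4][CH:6]=[C:2](C#N)[CH2:7][C@H:1]1C#N`. The diene is `[CH2:4]=[CH:6][C:2](=[CH2:7])C#N`, and its partner is `CO/[CH:8]=[CH:1]/C#N`, which carries a methoxy group on C8 and a cyano group on C1. What has to happen to the bonds? Two bonds form: C4-C8 forms at one end of the diene, and C7-C1 forms at the other. C6-C2 rises to a double bond. C4-C6 drops to a single bond, C2-C7 drops to a single bond, and C8-C1 drops to a single bond. At the transition state the reacting atoms form a ring of six atoms: C4, C6, C2, C7, C1 and C8. All five members share this bond list, this ring and this partner.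

So what differs? Only the group on C2. Here are the other four dienes: `[CH2:4]=[CH:6][C:2](=[CH2:7])Br` for the bromo member, `[CH2:4]=[CH:6][C:2](=[CH2:7])C(F)(F)F` for the trifluoromethyl member, `[CH2:4]=[CH:6][C:2](=[CH2:7])F` for the fluoro member and `[CH2:4]=[CH:6][C:2](=[CH2:7])C` for the methyl member. Notice where the change sits. C2 is itself one of the six ring atoms, bonded to both C6 and C7, and in each product the group stays on C2, on the new double bond. You can also sort the members by the atom that joins the group to C2. In the cyano, trifluoromethyl and methyl members that atom is a carbon, and in the bromo and fluoro members it is the halogen itself.

Keep those two groups in mind, and put your questions in a row. How high is each barrier? What happens to the reaction energy from member to member? How long is the forming C7-C1 distance at the saddle point? And how evenly do the two new bonds come on?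

Energies need a convention: energies are given in electronic energy at ωB97M-V/def2-TZVP//B3LYP-D3(BJ)/def2-SVP in the gas phase, unless something else is named, and a barrier is counted from the separated molecules. Start with the climb itself: the highest barriers in electronic energy above the separated molecules at ωB97M-V/def2-TZVP//B3LYP-D3(BJ)/def2-SVP in the gas phase in the series are about the same: 27.4 kcal/mol for the fluoro member and 27.2 kcal/mol for the methyl member. For the cyano group, the calculation arrives at a 24.2 kcal/mol barrier in electronic energy above the separated molecules at ωB97M-V/def2-TZVP//B3LYP-D3(BJ)/def2-SVP in the gas phase for the cyano member. That leaves two members to place, and the barrier in electronic energy above the separated molecules at ωB97M-V/def2-TZVP//B3LYP-D3(BJ)/def2-SVP in the gas phase for the trifluoromethyl member, 24.0 kcal/mol, is lower than that for the bromo member, 25.2 kcal/mol. Across all five, the computed values span a range of 3.4 kcal/mol between the lowest and the highest value of the barrier in electronic energy above the separated molecules at ωB97M-V/def2-TZVP//B3LYP-D3(BJ)/def2-SVP in the gas phase in the series.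

Now look at the energy of the whole reaction: in rising order of the reaction energy in electronic energy between the separate, relaxed molecules of the two sides at ωB97M-V/def2-TZVP//B3LYP-D3(BJ)/def2-SVP in the gas phase: the trifluoromethyl member, -44.0 kcal/mol; the bromo member, -42.0 kcal/mol, and the cyano member, -42.0 kcal/mol, and the methyl member, -41.5 kcal/mol, about the same; the fluoro member, -40.2 kcal/mol. Does the reaction energy go along with the barrier here?

Among the five members, in every pair that differs in both, the lower barrier in electronic energy above the separated molecules at ωB97M-V/def2-TZVP//B3LYP-D3(BJ)/def2-SVP in the gas phase goes with the lower reaction energy between the separate, relaxed molecules of the two sides; in two further pairs the barrier differs though the reaction energy does not.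

Turn now to a geometry at the saddle point, and remember that C7 is bonded directly to C2. With the two halogen groups the calculation has a C7-C1 distance of 2.26 Å at the transition state of the bromo member and a C7-C1 distance of 2.29 Å at the transition state of the fluoro member. The remaining three have a C7-C1 distance of 2.16 Å at the transition state of the cyano member, a C7-C1 distance of 2.25 Å at the transition state of the trifluoromethyl member and a C7-C1 distance of 2.31 Å at the transition state of the methyl member. And the C7-C1 distance at the transition state: does it go along with the barrier?

Among the five members, in every pair that differs in both, the lower barrier in electronic energy above the separated molecules at ωB97M-V/def2-TZVP//B3LYP-D3(BJ)/def2-SVP in the gas phase goes with the shorter C7-C1 distance at the transition state; in two further pairs the barrier differs though that distance does not.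

Your last question concerns how evenly the two new bonds come on, and for that you need a definition. By bond order is meant the Wiberg bond order in the IAO basis, by charge the IAO charge, at B3LYP-D3(BJ)/def2-SVP. What does the synchronicity look like, then? The optimised structures carry a synchronicity of 0.89 at the transition state of the methyl member and a synchronicity of 0.89 at the transition state of the cyano member. For the two halogen groups you find a synchronicity of 0.91 at the transition state of the fluoro member and a synchronicity of 0.95 at the transition state of the bromo member. The trifluoromethyl case has a synchronicity of 0.99 at the transition state of the trifluoromethyl member, and C4-C8 and C7-C1 are about equally far along at the transition state of the trifluoromethyl member.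

How far have the forming bonds come at that point? Look at two members. On average the two forming bonds stand at 41% of their change in bond order at the transition state of the fluoro member, and the transition state of the fluoro member is central. Meanwhile, on average the two forming bonds stand at 39% of their change in bond order at the transition state of the cyano member, and the transition state of the cyano member is early.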